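Which bonds have to be made and broken in `C[CH2:1][C:9][N:2](C)C>>C/[CH:1]=[CH:9]/[N:2](C)C`?

The step drawn here, read from left to right, is a 1,2-shift of hydrogen in a singlet carbene.

H1-C9 forms and H1-C1 breaks. That makes one new bond and one lost bond, and both end at the same hydrogen, H1. C1 and C9 are neighbours in the drawn reactant, so H1 stays on the same pair of carbons. One molecule enters, one molecule leaves, and both sides contain the same atoms. No formal charge is drawn on either side.

What sits at the reacting atoms in the reactant `C[CH2:1][C:9][N:2](C)C`? The chain runs from a methyl carbon to C1, from C1 to C9, and from C9 to N2. C9 is the carbene carbon. As drawn it has two neighbours, C1 and N2, and it bears no hydrogen. C1 is a methylene carbon: beside C9 it bears a methyl group, H1 and a second hydrogen. N2 bears two methyl groups and no hydrogen.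

Which groups stand outside the change? The drawn reaction makes and breaks no bond to the methyl group on C1, to the two methyl groups on N2, or to the second hydrogen on C1.

What is new in the product `C/[CH:1]=[CH:9]/[N:2](C)C`? C1-C9 rises to a double bond. C9 now bears the former H1 and N2, and C1 bears its methyl group and one hydrogen. The drawn product has that methyl group and N2 trans across the double bond.

The geometries come from B3LYP-D3(BJ)/def2-SVP; the barriers, electronic energies in the gas phase, count from the reactant at its lowest located minimum.

From B3LYP-D3(BJ)/def2-SVP to ωB97M-V/def2-TZVP this step's barrier goes from 28.2 kcal/mol to 30.5 kcal/mol: by +2.3 kcal/mol.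

Of its class 117 steps are computed alike: for them that move has a median of +0.8 kcal/mol, and eight of ten lie between -0.7 kcal/mol and +2.2 kcal/mol: this step lies over the upper end of that span.

In eight of ten or more of these steps the class's median, added to the barrier at B3LYP-D3(BJ)/def2-SVP, gave the barrier at ωB97M-V/def2-TZVP to within 1.5 kcal/mol: on a next step of the class computed alike allow for that much.

On this step itself 28.2 kcal/mol with the median added gives 29.0 kcal/mol, 1.5 kcal/mol from the 30.5 kcal/mol at ωB97M-V/def2-TZVP: within that allowance; that allowance is the span's longer side: a step can lie beyond the nearer end of the span and within the allowance; without the median added the miss is 2.3 kcal/mol; this step is itself among the 117 steps counted.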